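When the ylide `C=C/C=[N+](/[CH2-])C` adds to the alkyne `C#COC`, which of the two possible orientations has the lower barrier, and by how much?

In the ylide, drawn with labels as `C=C/[CH:3]=[N+:5](\C)[CH2-:8]`, C3 carries a vinyl group and is joined to N5 by a double bond, while C8 is a bare methylene end on the same nitrogen. N5 also bears a methyl group and the formal positive charge, and C8 bears the formal negative charge. In the alkyne, `CO[C:7]#[CH:9]`, C7 carries the methoxy group through its oxygen and C9 carries a hydrogen.

The two carbon ends of the ylide can meet the two alkyne carbons in two ways, and both ways close a ring of five atoms that holds N5. On the substituted carbon at substituted carbon path, drawn as `C=C/[CH:3]=[N+:5](\C)[CH2-:8].CO[C:7]#[CH:9]>>C=C[C@H:3]1[N:5](C)[CH2:8][CH:9]=[C:7]1OC`, C3-C7 forms and C8-C9 forms, giving `C=C[C@@H]1C(OC)=CCN1C`. On the substituted carbon at unsubstituted carbon path, drawn as `C=C/[CH:3]=[N+:5](\C)[CH2-:8].CO[C:7]#[CH:9]>>C=C[C@@H:3]1[N:5](C)[CH2:8][C:7](OC)=[CH:9]1`, C3-C9 forms and C8-C7 forms, giving `C=C[C@H:3]1[CH:9]=[C:7](OC)[CH2:8][N:5]1C`. On both paths C3-N5 drops to a single bond and C7-C9 drops from a triple to a double bond. In `C=C[C@@H:3]1[C:7](OC)=[CH:9][CH2:8][N:5]1C` the vinyl and methoxy groups stand on neighbouring ring atoms, C3 and C7. In `C=C[C@H:3]1[CH:9]=[C:7](OC)[CH2:8][N:5]1C` C9 stands between C3 and C7.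

A forecaster who saw only these structures would start from the two substituents. The forecaster reasoned that the vinyl group would delocalise charge away from C3 and leave C8 with the larger share of the electron pair. The forecaster reasoned that the methoxy group would polarise the triple bond and let C7 carry the developing positive character. It argued that a bond from C8 to C7 and a bond from C3 to C9 would keep charge separation small in the forming ring. The forecaster expected that the vinyl and methoxy groups would approach one another across the forming C3-C7 bond on the other path. The forecaster expected that the path forming C3-C9 and C8-C7 would have the lower barrier.

The setting, unless another is named: electronic energy, ωB97M-V/def2-TZVP//B3LYP-D3(BJ)/def2-SVP, the gas phase, with a barrier measured from the separated molecules. On the barriers of the two paths, the blind forecast that the substituted carbon at unsubstituted carbon path would have the lower barrier holds: the barrier in electronic energy above the separated molecules at ωB97M-V/def2-TZVP//B3LYP-D3(BJ)/def2-SVP in the gas phase on the substituted carbon at substituted carbon path, 0.6 kcal/mol, is higher than that on the substituted carbon at unsubstituted carbon path, -0.5 kcal/mol. The blind forecast of 2.0 kcal/mol for the gap by which the substituted carbon at unsubstituted carbon path would lie below the other, both barriers taken in electronic energy above the separated molecules at ωB97M-V/def2-TZVP//B3LYP-D3(BJ)/def2-SVP in the gas phase, came out 0.9 kcal/mol too large, which counts as a hit.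

Now the transition states themselves, where the reacting atoms form a ring of five atoms on each path. The bond orders are of Wiberg's kind, in the IAO basis, at B3LYP-D3(BJ)/def2-SVP. C3-C7 stands at 16% of its change in bond order at the transition state of the substituted carbon at substituted carbon path, and C8-C9 stands at 18% of its change in bond order. Set against each other, C8-C9 and C3-C7 are about equally far along at the transition state of the substituted carbon at substituted carbon path. Turning to the other orientation, C3-C9 stands at 13% of its change in bond order at the transition state of the substituted carbon at unsubstituted carbon path, and C8-C7 stands at 19% of its change in bond order. As to the place of the saddle points on their paths, the transition state is early in both paths.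

Now the verdict on the two orientations. The substituted carbon at unsubstituted carbon path is favoured over the substituted carbon at substituted carbon path, of the paths computed. The calculation finds that the barrier in electronic energy above the separated molecules at ωB97M-V/def2-TZVP//B3LYP-D3(BJ)/def2-SVP in the gas phase of the substituted carbon at unsubstituted carbon path lies 1.1 kcal/mol below that of the substituted carbon at substituted carbon path.

Two questions remain on what separates the two transition states: how far the forming bonds have come, and how evenly. On the first, the mean share of their change in bond order that the two forming bonds have made at the transition state of the substituted carbon at substituted carbon path, 17%, and that at the transition state of the substituted carbon at unsubstituted carbon path, 16%, are about the same. On the second, the synchronicity at the transition state of the substituted carbon at unsubstituted carbon path, 0.80, is smaller than that at the transition state of the substituted carbon at substituted carbon path, 0.95.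

Turning to the products, the reaction energy in electronic energy between the separate, relaxed molecules of the two sides at ωB97M-V/def2-TZVP//B3LYP-D3(BJ)/def2-SVP in the gas phase on the substituted carbon at substituted carbon path, -93.7 kcal/mol, and that on the substituted carbon at unsubstituted carbon path, -94.4 kcal/mol, are about the same. Finally, for the reader to weigh beside the gap, the barrier in electronic energy above the separated molecules at B3LYP-D3(BJ)/def2-SVP in the gas phase on the substituted carbon at unsubstituted carbon path, -2.1 kcal/mol, is lower than that on the substituted carbon at substituted carbon path, -0.6 kcal/mol.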